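`FC(F)(F)[C:1]#[N+:3][O-:2].C/[N:5]=[CH:6]/CC(F)(F)F`

Question: what does "the barrier" of this step mean, given that one saddle point can be quoted as several different numbers?

C1 of `[O-:2][N+:3]#[C:1]C(F)(F)F` bears a trifluoromethyl group and is triple-bonded to N3, which carries the positive formal charge and is joined to O2, the negative end. In `C/[N:5]=[CH:6]/CC(F)(F)F`, N5 bears a methyl group and is double-bonded to C6, which bears a hydrogen and a methylene group with a further trifluoromethyl group on it. The step as drawn is `FC(F)(F)[C:1]#[N+:3][O-:2].C/[N:5]=[CH:6]/CC(F)(F)F>>C[N:5]1[C:1](C(F)(F)F)=[N:3][O:2][C@H:6]1CC(F)(F)F`. Two bonds form, C1-N5 and O2-C6, while C1-N3 drops to a double bond and N5-C6 drops to a single bond. The product holds a ring of five atoms. The step drawn here, read from left to right, is a 1,3-dipolar cycloaddition of a nitrile oxide to an imine.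

How high is the saddle point above the two molecules? And what becomes of that figure with another kind of energy, another level or a continuum medium?

What follows is electronic energy at ωB97M-V/def2-TZVP on geometries from B3LYP-D3(BJ)/def2-SVP in the gas phase wherever nothing else is named, with each barrier counted from the separated molecules. On that footing the step has an 8.5 kcal/mol barrier in electronic energy above the separated molecules at ωB97M-V/def2-TZVP//B3LYP-D3(BJ)/def2-SVP in the gas phase.

Now the kind of energy. Zero-point energy is the vibrational energy that a molecule retains even in its lowest vibrational state. Adding this term, the calculation arrives at a 9.1 kcal/mol barrier in electronic energy with zero-point energy above the separated molecules at ωB97M-V/def2-TZVP//B3LYP-D3(BJ)/def2-SVP in the gas phase. Enthalpy comes next, with an 8.9 kcal/mol barrier in enthalpy above the separated molecules at ωB97M-V/def2-TZVP//B3LYP-D3(BJ)/def2-SVP in the gas phase. The free energy brings a 22.6 kcal/mol barrier in free energy (harmonic, 1 atm) above the separated molecules at ωB97M-V/def2-TZVP//B3LYP-D3(BJ)/def2-SVP in the gas phase. Checked at the level of the geometries, going from electronic energy to free energy (harmonic, 1 atm) at B3LYP-D3(BJ)/def2-SVP in the gas phase raises the barrier, counted from the separated molecules, by 14.1 kcal/mol. The treatment of the low modes is the next choice, and it gives a 23.1 kcal/mol barrier in free energy (low modes after Grimme, 1 atm) above the separated molecules at ωB97M-V/def2-TZVP//B3LYP-D3(BJ)/def2-SVP in the gas phase. The standard state is the remaining choice. The harmonic treatment then gives a 20.7 kcal/mol barrier in free energy (harmonic, 1 M) above the separated molecules at ωB97M-V/def2-TZVP//B3LYP-D3(BJ)/def2-SVP in the gas phase. With the low modes treated as before, the saddle point has a 21.2 kcal/mol barrier in free energy (low modes after Grimme, 1 M) above the separated molecules at ωB97M-V/def2-TZVP//B3LYP-D3(BJ)/def2-SVP in the gas phase.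

What of the level of theory? The structures stay fixed while the energies are taken anew: on the geometries optimised at B3LYP-D3(BJ)/def2-SVP, the saddle point's and those of the minima on both sides, the barrier in electronic energy above the separated molecules in the gas phase comes to 3.1 kcal/mol at B3LYP-D3(BJ)/def2-SVP, 9.7 kcal/mol at M06-2X/def2-TZVP, 7.4 kcal/mol at ωB97X-D/6-311+G(d,p), 10.3 kcal/mol at ωB97X-D/def2-TZVP and 8.5 kcal/mol at ωB97M-V/def2-TZVP. Each of these can also be read as a shift. To begin with, in electronic energy in the gas phase, the change from B3LYP-D3(BJ)/def2-SVP to M06-2X/def2-TZVP//B3LYP-D3(BJ)/def2-SVP raises the barrier, counted from the separated molecules, by 6.6 kcal/mol. Next, in electronic energy in the gas phase, the change from B3LYP-D3(BJ)/def2-SVP to ωB97X-D/6-311+G(d,p)//B3LYP-D3(BJ)/def2-SVP raises the barrier, counted from the separated molecules, by 4.3 kcal/mol. The third case is this: in electronic energy in the gas phase, the change from B3LYP-D3(BJ)/def2-SVP to ωB97X-D/def2-TZVP//B3LYP-D3(BJ)/def2-SVP raises the barrier, counted from the separated molecules, by 7.2 kcal/mol.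

Continuum media are the remaining entry. For one solvent, going from the gas phase to a conductor-like polarizable continuum model of acetonitrile at B3LYP-D3(BJ)/def2-SVP, in electronic energy, moves the barrier, counted from the separated molecules, by 0.4 kcal/mol, which counts as about the same, and going from the gas phase to the SMD (solvation model based on density) continuum model of acetonitrile at B3LYP-D3(BJ)/def2-SVP, in electronic energy, moves the barrier, counted from the separated molecules, by 0.9 kcal/mol, which counts as about the same. For the other, going from the gas phase to a conductor-like polarizable continuum model of toluene at B3LYP-D3(BJ)/def2-SVP, in electronic energy, moves the barrier, counted from the separated molecules, by 0.2 kcal/mol, which counts as about the same, and going from the gas phase to the SMD (solvation model based on density) continuum model of toluene at B3LYP-D3(BJ)/def2-SVP, in electronic energy, moves the barrier, counted from the separated molecules, by 0.2 kcal/mol, which counts as about the same.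

Where does the step lead? The path has a reaction energy in electronic energy between the minima at the two ends of the path at B3LYP-D3(BJ)/def2-SVP in the gas phase that comes to -37.0 kcal/mol. The step shows a reaction energy in electronic energy between the minima at the two ends of the path at ωB97M-V/def2-TZVP//B3LYP-D3(BJ)/def2-SVP in the gas phase that comes to -44.3 kcal/mol.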